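In the ring of `O=c1o[cH:2][cH:8][cH:5][cH:4]1`, C2 is bonded to the ring oxygen and C4 to the carbonyl carbon, while in `C[C:1]#[C:6]C=O` C1 carries the methyl group and C6 the aldehyde group. The reaction as drawn is `O=c1o[cH:2][cH:8][cH:5][cH:4]1.C[C:1]#[C:6]C=O>>C[C:1]1=[C:6](C=O)[C@@H:2]2OC(=O)[C@H:4]1[CH:5]=[CH:8]2`. As drawn, from left to right, this step is a Diels-Alder reaction of a 2-pyrone with an alkyne. Two bonds form, C4-C1 and C2-C6. C5-C8 rises to a double bond, C4-C5 and C8-C2 each drop to a single bond, and the triple bond C1-C6 ends as a double bond.

The forecaster reasoned that the aldehyde group on C6 would lower the frontier orbital energy of the alkyne and polarize the triple bond. It reasoned that the methyl group on C1 would partly offset this activation. The forecaster judged the pyrone ring to be electron-poor, and it concluded that the pairing would be only weakly polarized. The forecaster assumed that an alkyne would react less readily than an alkene. The forecaster expected the ring to give up some delocalization once its diene system was consumed. The forecaster concluded that the net effect would be a raised barrier. The forecaster reasoned that turning a triple bond and two double bonds into two sigma bonds and two double bonds would release energy. It reasoned that the bicyclic product with its bridging ester oxygen and the lost delocalization would leave only a limited release.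

How high is the climb? Throughout, the level is ωB97M-V/def2-TZVP//B3LYP-D3(BJ)/def2-SVP in the gas phase and the energies are given in electronic energy, unless something else is named; a barrier is counted from the separated molecules. The calculation gives a barrier in electronic energy above the separated molecules at ωB97M-V/def2-TZVP//B3LYP-D3(BJ)/def2-SVP in the gas phase that comes to 21.4 kcal/mol. The blind forecast of 26.0 kcal/mol for the barrier in electronic energy above the separated molecules at ωB97M-V/def2-TZVP//B3LYP-D3(BJ)/def2-SVP in the gas phase was 4.6 kcal/mol too high.

The number depends on the kind of energy quoted. With zero-point energy included, the step has a barrier in electronic energy with zero-point energy above the separated molecules at ωB97M-V/def2-TZVP//B3LYP-D3(BJ)/def2-SVP in the gas phase that comes to 22.4 kcal/mol. Enthalpy brings a barrier in enthalpy above the separated molecules at ωB97M-V/def2-TZVP//B3LYP-D3(BJ)/def2-SVP in the gas phase that comes to 21.8 kcal/mol. The free energy of activation is the difference in free energy between the saddle point and the separated molecules, the quantity that enters the rate constant. The harmonic treatment yields a barrier in free energy (harmonic, 1 atm) above the separated molecules at ωB97M-V/def2-TZVP//B3LYP-D3(BJ)/def2-SVP in the gas phase that comes to 35.5 kcal/mol. Handling the low modes after Grimme yields a barrier in free energy (low modes after Grimme, 1 atm) above the separated molecules at ωB97M-V/def2-TZVP//B3LYP-D3(BJ)/def2-SVP in the gas phase that comes to 35.9 kcal/mol. The other standard state brings a barrier in free energy (harmonic, 1 M) above the separated molecules at ωB97M-V/def2-TZVP//B3LYP-D3(BJ)/def2-SVP in the gas phase that comes to 33.6 kcal/mol in the harmonic treatment and a barrier in free energy (low modes after Grimme, 1 M) above the separated molecules at ωB97M-V/def2-TZVP//B3LYP-D3(BJ)/def2-SVP in the gas phase that comes to 34.0 kcal/mol with the Grimme treatment. On the geometry's own level, going from electronic energy to free energy (harmonic, 1 atm) at B3LYP-D3(BJ)/def2-SVP in the gas phase raises the barrier, counted from the separated molecules, by 14.1 kcal/mol.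

The same geometries can also be scored at other levels of theory. Side by side, the barrier in electronic energy above the separated molecules in the gas phase, always with the saddle point and the minima on both sides as optimised at B3LYP-D3(BJ)/def2-SVP, comes to 17.8 kcal/mol at B3LYP-D3(BJ)/def2-SVP, 19.2 kcal/mol at M06-2X/6-31G(d), 14.9 kcal/mol at PBE0-D3(BJ)/def2-SVP, 22.6 kcal/mol at ωB97X-D/6-311+G(d,p) and 21.4 kcal/mol at ωB97M-V/def2-TZVP. Set against the level of the geometries, in electronic energy in the gas phase, the change from B3LYP-D3(BJ)/def2-SVP to M06-2X/6-31G(d)//B3LYP-D3(BJ)/def2-SVP raises the barrier, counted from the separated molecules, by 1.4 kcal/mol. In the next comparison, in electronic energy in the gas phase, the change from B3LYP-D3(BJ)/def2-SVP to PBE0-D3(BJ)/def2-SVP//B3LYP-D3(BJ)/def2-SVP lowers the barrier, counted from the separated molecules, by 2.9 kcal/mol. Last, in electronic energy in the gas phase, the change from B3LYP-D3(BJ)/def2-SVP to ωB97X-D/6-311+G(d,p)//B3LYP-D3(BJ)/def2-SVP raises the barrier, counted from the separated molecules, by 4.8 kcal/mol.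

The path ends with the product. The step has a -35.3 kcal/mol reaction energy in electronic energy between the minima at the two ends of the path at ωB97M-V/def2-TZVP//B3LYP-D3(BJ)/def2-SVP in the gas phase. The geometry's own level gives a -30.6 kcal/mol reaction energy in electronic energy between the minima at the two ends of the path at B3LYP-D3(BJ)/def2-SVP in the gas phase. The calculation also yields a -42.9 kcal/mol reaction energy in electronic energy between the separate, relaxed molecules of the two sides at ωB97M-V/def2-TZVP//B3LYP-D3(BJ)/def2-SVP in the gas phase. The blind forecast of -15.0 kcal/mol for the reaction energy in electronic energy between the separate, relaxed molecules of the two sides at ωB97M-V/def2-TZVP//B3LYP-D3(BJ)/def2-SVP in the gas phase was 27.9 kcal/mol too high.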